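Two groups flank the reacting chain in `c1coc([C:6]#[N+:3][N-:9][CH:8]=[CH2:1])n1>>c1coc([C:6]2=[N:3][N:9]=[CH:8][CH2:1]2)n1`: an oxazole ring sits on C6, joined through the ring carbon that lies between its oxygen and its nitrogen, and a vinyl group sits on N9, made up of C8, which bears one hydrogen, and C1, which bears two. The step drawn here, read from left to right, is a 1,5-electrocyclisation of an N-vinyl nitrile imine. The reactant is an open chain of five atoms, running C6, N3, N9, C8, C1, with the oxazole ring as its one substituent beyond hydrogen. C6 carries a triple bond to N3 and bears no hydrogen. As drawn, N3 bears a formal positive charge and its neighbour N9 a formal negative charge, and the molecule is neutral overall. C1 is a methylene end, held to C8 by a double bond. The two ends of the chain are C6 and C1, so a bond between them closes a ring. That new bond, C6-C1, is the one bond that forms in the step, and the drawn structures show none that breaks. Three further changes stand in the drawing. C6-N3 goes from a triple to a double bond. C8-C1 drops to a single bond. N9-C8 rises to a double bond. What is new in the product is a five-membered ring of three carbons and two adjacent nitrogens, which carries the oxazole ring and bears no formal charge. The oxazole ring itself is drawn alike on both sides of the arrow. Gas phase, electronic energies, barriers from the reactant at its lowest located minimum; the geometries come from B3LYP-D3(BJ)/def2-SVP. This step's barrier is 18.9 kcal/mol at B3LYP/def2-SVP and 17.4 kcal/mol at B3LYP-D3(BJ)/def2-SVP: it moves by -1.5 kcal/mol. The class's own record, 100 steps computed alike: a median move of -1.5 kcal/mol, eight of ten from -2.0 kcal/mol to -0.7 kcal/mol: this step lies inside that span. A next step of this class computed alike: its barrier at B3LYP/def2-SVP plus the class's median, give or take 0.8 kcal/mol, is what to expect at B3LYP-D3(BJ)/def2-SVP: it held in eight of ten or more of these steps. For this step too the sum came within the allowance: 17.4 kcal/mol, 0.0 kcal/mol from its barrier at B3LYP-D3(BJ)/def2-SVP; taken as it is, the barrier at B3LYP/def2-SVP misses that at B3LYP-D3(BJ)/def2-SVP by 1.5 kcal/mol; this step is itself among the 100 steps counted.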